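Look at the drawn step: `COC[C:2](/[CH:8]=[CH:5]\[CH:1]=[CH:11]/[CH:4]=[CH2:10])=[CH2:9]>>COC/[C:2]1=[CH:8]/[CH:5]=[CH:1]\[CH:11]=[CH:4]/[CH2:10][CH2:9]1`. The chain runs C9, C2, C8, C5, C1, C11, C4, C10, with double and single bonds alternating along it. Its two ends, C9 and C10, are plain methylene ends. C2, right next to C9, carries the methoxymethyl group; C4, right next to C10, carries only hydrogen. That group is joined through its methylene carbon, with the oxygen beyond it, so no oxygen sits directly on the chain. The step drawn here, read from left to right, is an 8 pi electrocyclic ring closure of an octatetraene. The overall barrier would be counted from the lowest conformer of the tetraene; the reactant end of the computed path is a coiled form of the chain that lies above that conformer, so a height counted from that end is smaller and is not the overall barrier of the reaction.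

Which bonds have to form? C10-C9 forms, and that closes a ring. No bond breaks. Count the ring in the drawn product: it has eight atoms. Along the chain the drawing moves the double bonds. C2-C9, C5-C8, C11-C1 and C10-C4 each drop to a single bond, and C8-C2, C1-C5 and C4-C11 each rise to a double bond. What stays open? How long is the new bond at the transition state, do the chain bonds move in step with it, and how high is the climb?

Take the length. The saddle point has a single imaginary frequency of 263i cm-1. Its two chain ends stand apart with a C10-C9 distance of 2.37 Å at the transition state, against a C10-C9 distance of 1.53 Å at the product end of the path.

Before the bond questions, a word on the scale: the charges are IAO charges and the bond orders are of Wiberg's kind, in the IAO basis. How far has C10-C9 come? The transition state holds a bond order of 0.27 for C10-C9 at the transition state, and C10-C9 has made 23% of its change in bond order. Where does this put the saddle point on the path? The transition state is early.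

Now the chain. Along it, the transition state shows a bond order of 1.55 for C2-C9 at the transition state, a bond order of 1.53 for C5-C8 and a bond order of 1.52 for C11-C1. At the C10 end of the chain comes a bond order of 1.58 for C10-C4. The bonds that end up double show a bond order of 1.28 for C8-C2, a bond order of 1.32 for C1-C5 and a bond order of 1.31 for C4-C11.

What of the charges on the chain ends, given that only C2 carries a group? The reactant has a charge of -0.26 e on C10 at the reactant end of the path and a charge of -0.27 e on C9; the transition state has a charge of -0.24 e on C10 at the transition state and a charge of -0.26 e on C9.

How high is the climb, then? Energies are given in electronic energy at B3LYP-D3(BJ)/def2-SVP in the gas phase and a barrier is counted from the minimum at the reactant end of the path, unless something else is named. The height comes out as a 1.4 kcal/mol barrier above the minimum at the reactant end of the path, in electronic energy at B3LYP-D3(BJ)/def2-SVP in the gas phase. And where does the step end? The path closes with a -23.6 kcal/mol reaction energy between the minima at the two ends of the path, in electronic energy at B3LYP-D3(BJ)/def2-SVP in the gas phase.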